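Start with the drawing, the way I would at the hood: `C[C:7]([CH:8]=[CH2:2])=[CH2:4].Fc1ccc(C[CH:3]=[O:9])cc1>>C[C:7]1=[CH:8][CH2:2][O:9][C@@H:3](Cc2ccc(F)cc2)[CH2:4]1`. The diene `[CH2:2]=[CH:8][C:7](=[CH2:4])C` carries a methyl group on C7, and both members share it. The aldehyde `[O:9]=[CH:3]Cc1ccc(F)cc1` offers its carbon-oxygen double bond, C3-O9, as the other partner. Two bonds form, C4-C3 and C2-O9. On paper C7-C8 rises to a double bond, while C4-C7, C8-C2 and C3-O9 each drop to a single bond. The product is a six-membered ring that holds one oxygen.

Now the one change. C3 carries a methylene group, and in this member that methylene bears the 4-fluorophenyl group. In the other aldehyde, `[O:9]=[CH:3]CF`, the same methylene bears a single fluorine atom. The change therefore sits on the carbon next to C3, one atom away from the new bond to C4.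

The forecaster reasoned that the carbonyl would be the electron-poor partner. It reasoned that a group pulling electron density off C3 and O9 would bring the transition state down. It thought a fluorine on the next carbon would act strongly and directly on the carbonyl. It judged that an aryl ring behind a saturated carbon would pass on only a modest pull. It argued that the 4-fluorophenyl group would sit near the diene and add a little to the barrier. The forecaster concluded that the fluoro member would have the lower barrier, and it guessed a clear gap between the two.

The level is ωB97M-V/def2-TZVP//B3LYP-D3(BJ)/def2-SVP in the gas phase, the energies are given in electronic energy and a barrier is counted from the separated molecules, unless something else is named. The blind forecast that the fluoro member would have the lower barrier holds: the barrier in electronic energy above the separated molecules at ωB97M-V/def2-TZVP//B3LYP-D3(BJ)/def2-SVP in the gas phase for the fluoro member, 23.1 kcal/mol, is lower than that for the 4-fluorophenyl member, 24.2 kcal/mol. On the size of the gap, the blind forecast of 2.5 kcal/mol for the gap by which the fluoro member would lie below the other, both barriers taken in electronic energy above the separated molecules at ωB97M-V/def2-TZVP//B3LYP-D3(BJ)/def2-SVP in the gas phase, came out 1.4 kcal/mol too large, which counts as a hit. Put as a plain difference between the members, the barrier in electronic energy above the separated molecules at ωB97M-V/def2-TZVP//B3LYP-D3(BJ)/def2-SVP in the gas phase of the fluoro member lies 1.1 kcal/mol below that of the 4-fluorophenyl member.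

Next, the transition state of each member, where the reacting atoms form a ring of six atoms on the exo path. By bond order is meant the Wiberg bond order in the IAO basis, at B3LYP-D3(BJ)/def2-SVP. The bond to ask about is C4-C3, which closes on the carbon beside the changed group, and then C2-O9. At the transition state of the 4-fluorophenyl member, C2-O9 is less advanced than C4-C3, and at the transition state of the fluoro member, C2-O9 is less advanced than C4-C3. Across the whole step, the two members are about the same in the mean share of their change in bond order that the two forming bonds have made, the share of its change in bond order that C4-C3 has made, the share of its change in bond order that C2-O9 has made and the synchronicity, all at the transition state.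

The ring product closes the step, and the reaction energy in electronic energy between the separate, relaxed molecules of the two sides at ωB97M-V/def2-TZVP//B3LYP-D3(BJ)/def2-SVP in the gas phase for the fluoro member, -30.6 kcal/mol, is lower than that for the 4-fluorophenyl member, -29.0 kcal/mol. One look remains at the barriers from the geometry calculation alone: the barrier in electronic energy above the separated molecules at B3LYP-D3(BJ)/def2-SVP in the gas phase for the 4-fluorophenyl member, 17.8 kcal/mol, and that for the fluoro member, 17.1 kcal/mol, are about the same.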